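We stand at the reactant end of the path, with the two partners as drawn and each bond still where the structures put it. The whole change, with its labels, is `C[C:1]#[CH:6].COC(=O)c1ccc([S:9][OH:5])cc1>>COC(=O)c1ccc([S@@:9](/[CH:6]=[CH:1]/C)=[O:5])cc1`.

Let us read the left side. One partner is a chain of three carbons: a methyl group on C1, C1 joined to C6 by a triple bond, and C6 carrying its own hydrogen at the open end of the chain. The other partner is a benzene ring with two groups opposite each other, a methyl ester on one ring carbon and S9 on the ring carbon para to it. S9 carries O5, and O5 carries H5.

Now the right side. S9 keeps its ring and has gained C6, which still carries its own hydrogen. The former H5 stands on C1, next to the methyl group. O5 stays on S9. So three bonds are marked for change: C1-H5 forms, C6-S9 forms, and O5-H5 breaks. C1-C6, drawn triple on the left, is drawn double on the right, and S9-O5 goes from single to double.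

As drawn, from left to right, this step is a syn addition of a sulfenic acid to an alkyne over five centres, giving the vinyl sulfoxide.

What we want now is the path that joins these two sides, and two conventions go with it. The bond orders are of Wiberg's kind, in the IAO basis. Energies are given in electronic energy at B3LYP-D3(BJ)/def2-SVP in the gas phase and a barrier is counted from the complex of the two partners, unless something else is named.

We watch H5, with its two neighbours O5 and C1, and the pair C6 and S9: once 26% of the stretch of the path in which the bonds change lies behind, the electronic energy at B3LYP-D3(BJ)/def2-SVP in the gas phase has come to 16.6 kcal/mol above the complex of the two partners; C1-H5 measures 1.71 Å (bond order 0.14), C6-S9 measures 2.49 Å (0.19), O5-H5 measures 1.02 Å (0.71).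

Where does the transition state lie? The transition state lies at 41% of the stretch of the path in which the bonds change.

How high is it? The calculation finds a barrier of 21.2 kcal/mol in electronic energy above the complex of the two partners at B3LYP-D3(BJ)/def2-SVP in the gas phase. Beside that barrier we set a barrier of 24.2 kcal/mol in electronic energy above the complex of the two partners at ωB97M-V/def2-TZVP//B3LYP-D3(BJ)/def2-SVP in the gas phase.

How far have the three bonds come at that saddle point? At the transition state the three forming and breaking bonds stand, on average, at 42% of their change in bond order; under 40% counts as early and over 60% as late, so it is central; the per cent of the stretch measures something else, the place on the way.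

Do O5-H5 and C1-H5, the two bonds to H5, change one after the other or together? Along the path O5-H5 and C1-H5 change together, and O5-H5 and C1-H5 are about equally far along at the transition state.

Where along the stretch does each new bond stand at the middle of its change? C1-H5 reaches half of its change at 43% of the stretch of the path in which the bonds change, and C6-S9 reaches half of its change at 44% of that stretch. The path has a single stage.

Then we return to C6, S9 and H5: once 96% of the stretch of the path in which the bonds change lies behind, the electronic energy at B3LYP-D3(BJ)/def2-SVP in the gas phase has come to 5.5 kcal/mol below the complex of the two partners; C1-H5 measures 1.10 Å (bond order 0.86), C6-S9 measures 1.90 Å (0.81), O5-H5 measures 1.87 Å (0.06).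

At 96% of that stretch the path is not yet at its end: the energy there lies 7.5 kcal/mol above the minimum at the product end of the path. The calculation gives a reaction energy of -13.0 kcal/mol in electronic energy between the minima at the two ends of the path at B3LYP-D3(BJ)/def2-SVP in the gas phase. A basis as small as def2-SVP describes oxidised sulfur poorly. This step's reaction energy is better taken from ωB97M-V/def2-TZVP, which on the same geometries gives -20.2 kcal/mol.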